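Start with what sits on the reacting atoms in `O[CH:3]=[O:1].C[C:4](C)=[CH2:2]>>C[C:4]1(C)[C@H:3](O)[O:1][CH2:2]1`: you have a hydrogen and a hydroxyl group on C3, two methyl groups on C4, and two hydrogens on C2. The class of this step gathers steps that start from two molecules, drawn from a public data set and recomputed alike, in each of which, as here, a carbon-carbon bond forms, a carbon-oxygen bond forms, a carbon-carbon double bond becomes a single bond and a carbon-oxygen double bond becomes a single bond. For the class it counts which bonds change and which of them share an atom, nothing else in the molecules; no member has more than 10 non-hydrogen atoms.

What are the two molecules? The one that holds C3 is formic acid, whose carbon C3 carries a double bond to O1 beside its hydroxyl group. The other is isobutene, an alkene whose double bond joins the methylene carbon C2 to C4, the carbon with the two methyl groups. Which atoms find each other? Two bonds form, and they pair the atoms crosswise: C4 of the alkene meets C3 of the acid in the new bond C4-C3, and C2 meets O1 in the new bond C2-O1. What becomes of the two double bonds? C4-C2 drops to a single bond, and C3-O1 drops to a single bond. And what do you get? You get an oxetane, a four-membered ring of C4, C3, O1 and C2. C4 now bears four carbons, and C3 has become a stereocentre bearing hydrogen, the hydroxyl group, O1 and C4.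

On geometries from B3LYP-D3(BJ)/def2-SVP throughout: electronic energies in the gas phase, with barriers from the separated molecules. This step's barrier reads 59.1 kcal/mol at B3LYP-D3(BJ)/def2-SVP and 60.7 kcal/mol at ωB97M-V/def2-TZVP, a move by +1.6 kcal/mol. Over 193 steps of the class, computed alike, that change has a median of +1.0 kcal/mol; its middle eight tenths run from -0.5 kcal/mol to +3.1 kcal/mol: this step lies inside that span. A median move of +1.0 kcal/mol is less than the scatter around it: the allowance counts for more than the median; for a next step of this class computed alike, add the class's median to its barrier at B3LYP-D3(BJ)/def2-SVP and allow 2.1 kcal/mol either way for the barrier at ωB97M-V/def2-TZVP: it held in eight of ten or more of these steps. On this step itself the barrier at B3LYP-D3(BJ)/def2-SVP lies 1.6 kcal/mol from the one at ωB97M-V/def2-TZVP; the median added brings it to 60.1 kcal/mol, 0.6 kcal/mol away: within the allowance. This step is itself among the 193 steps counted.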